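We begin at the whiteboard with the ring of five reacting atoms at the saddle point of `C/[CH:4]=[S+:6]/[O-:8].O=C(C1CC1)[CH:1]=[CH2:7]>>C[C@@H:4]1[S:6][O:8][CH2:7][C@@H:1]1C(=O)C1CC1`. Going round it we meet C4, S6, O8, C7 and C1, and this saddle point is endo, with the ketone's carbonyl group s-trans to the reacting C1-C7 double bond. As drawn, from left to right, this step is a 1,3-dipolar cycloaddition of a sulfine (a thiocarbonyl oxide) to an alkene. On the left of the arrow, C4 carries a methyl group and a double bond to S6, and S6 carries O8. In the other molecule, C1 carries the carbonyl of the cyclopropyl ketone and a double bond to the methylene end, C7. Two bonds form, C4-C1 and O8-C7. C4-S6 drops to a single bond, and C1-C7 drops to a single bond.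

The saddle point and the minima on both sides are optimised at B3LYP-D3(BJ)/def2-SVP in the gas phase, and every other level here is a single point on those geometries. What is open on the board? How high does the saddle point stand above the separated molecules, how much energy lies between the two sides of the step, and how far do those numbers differ from level to level?

What follows is electronic energy at B3LYP-D3(BJ)/def2-SVP in the gas phase wherever nothing else is named, with each barrier counted from the separated molecules. For this saddle point the calculation gives a barrier in electronic energy above the separated molecules at B3LYP-D3(BJ)/def2-SVP in the gas phase that comes to 3.0 kcal/mol. Across the step we write down a reaction energy in electronic energy between the separate, relaxed molecules of the two sides at B3LYP-D3(BJ)/def2-SVP in the gas phase that comes to -42.3 kcal/mol.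

Now we keep the functional and change the basis set, which brings us to B3LYP-D3(BJ)/def2-TZVP. What does the saddle point come to there? On the board goes a barrier in electronic energy above the separated molecules at B3LYP-D3(BJ)/def2-TZVP//B3LYP-D3(BJ)/def2-SVP in the gas phase that comes to 11.9 kcal/mol. Beside it we place a reaction energy in electronic energy between the separate, relaxed molecules of the two sides at B3LYP-D3(BJ)/def2-TZVP//B3LYP-D3(BJ)/def2-SVP in the gas phase that comes to -24.4 kcal/mol. Set against B3LYP-D3(BJ)/def2-SVP, B3LYP-D3(BJ)/def2-TZVP//B3LYP-D3(BJ)/def2-SVP raises the barrier, counted from the separated molecules, by 9.0 kcal/mol, both in electronic energy in the gas phase.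

Next the basis set stays and the functional changes. For the saddle point we now have a barrier in electronic energy above the separated molecules at ωB97M-V/def2-TZVP//B3LYP-D3(BJ)/def2-SVP in the gas phase that comes to 14.7 kcal/mol. The two sides of the step come out with a reaction energy in electronic energy between the separate, relaxed molecules of the two sides at ωB97M-V/def2-TZVP//B3LYP-D3(BJ)/def2-SVP in the gas phase that comes to -33.3 kcal/mol. Set against B3LYP-D3(BJ)/def2-SVP, ωB97M-V/def2-TZVP//B3LYP-D3(BJ)/def2-SVP raises the barrier, counted from the separated molecules, by 11.7 kcal/mol, both in electronic energy in the gas phase.

A third basis set remains, and two functionals go with it. The first of this pair gives us a barrier in electronic energy above the separated molecules at M06-2X/6-311+G(d,p)//B3LYP-D3(BJ)/def2-SVP in the gas phase that comes to 7.4 kcal/mol. Across the step it has a reaction energy in electronic energy between the separate, relaxed molecules of the two sides at M06-2X/6-311+G(d,p)//B3LYP-D3(BJ)/def2-SVP in the gas phase that comes to -45.7 kcal/mol. Set against B3LYP-D3(BJ)/def2-SVP, M06-2X/6-311+G(d,p)//B3LYP-D3(BJ)/def2-SVP raises the barrier, counted from the separated molecules, by 4.4 kcal/mol, both in electronic energy in the gas phase.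

The second of the pair gives the saddle point a barrier in electronic energy above the separated molecules at ωB97X-D/6-311+G(d,p)//B3LYP-D3(BJ)/def2-SVP in the gas phase that comes to 10.8 kcal/mol. For the two sides we note a reaction energy in electronic energy between the separate, relaxed molecules of the two sides at ωB97X-D/6-311+G(d,p)//B3LYP-D3(BJ)/def2-SVP in the gas phase that comes to -41.1 kcal/mol. Set against B3LYP-D3(BJ)/def2-SVP, ωB97X-D/6-311+G(d,p)//B3LYP-D3(BJ)/def2-SVP raises the barrier, counted from the separated molecules, by 7.8 kcal/mol, both in electronic energy in the gas phase.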